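Which bonds change when this open chain closes to a ring, and how high is the barrier of the step? The structures of `CO/[C:9](=[N:1]\C)[N-:8][N+:2]#[C:5]C(C)(C)C>>CO[c:9]1[n:1](C)[c:5](C(C)(C)C)[n:2][n:8]1` put a methyl group on N1 and a tert-butyl group on C5, the two atoms that become bonded; next to N1, C9 bears a methoxy group. As drawn, from left to right, this step is a ring closure of an N-imidoyl nitrile imine to a 4H-1,2,4-triazole. In the reactant, C9 is joined to N1 by a double bond and to N8 by a single bond. N8 carries a formal negative charge and is bonded to N2, which carries a formal positive charge and is joined to C5 by a triple bond. The one new bond is C5-N1, which closes a five-membered ring of C9, N1, C5, N2 and N8. C9-N1 drops to a single bond, and N8-C9 rises to a double bond. C5-N2 is drawn triple in the reactant and double in the product. N1 in the product has single bonds to C9, C5 and its methyl group. Every atom of the product is drawn neutral. Every barrier here is an electronic energy at B3LYP-D3(BJ)/def2-SVP; every barrier is taken from the reactant at its lowest located minimum; a solvent model enters by single points alone, on the geometries optimised in the gas phase. In the gas phase this step's barrier is 4.9 kcal/mol; in a conductor-like polarizable continuum model of toluene it is 5.3 kcal/mol, and the shift is +0.4 kcal/mol. With 44 steps of this class counted, the median shift of the barrier is +0.5 kcal/mol; eight of ten lie between +0.2 kcal/mol and +0.8 kcal/mol; this step, itself counted, lies within that span. When a further step of the class is taken up, add 0.5 kcal/mol to its barrier in the gas phase to estimate the one in the conductor-like model of toluene; the margin on that is 0.3 kcal/mol (so far does the span reach from its median); the margin speaks of the shift alone and leaves open whether the continuum model is right; more than half of the median shift is margin here (0.3 kcal/mol of 0.5 kcal/mol): the direction carries to a further step, the size much less so. Worked through for this step, 4.9 kcal/mol plus 0.5 kcal/mol equals 5.4 kcal/mol; the calculation in the conductor-like model of toluene gives 5.3 kcal/mol, a distance of 0.1 kcal/mol, inside the margin; with nothing added the gap would be 0.4 kcal/mol.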